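What does one group on the ring of `Fc1ccc([C@H:8]2[CH:2]=[CH:4][S:1]2)cc1` change when that ring opens? Write the step out in full: `Fc1ccc([C@H:8]2[CH:2]=[CH:4][S:1]2)cc1>>Fc1ccc(/[CH:8]=[CH:2]/[CH:4]=[S:1])cc1`. The drawn ring holds four atoms, one sulfur and three carbons. In the step, S1-C8 breaks. What do you get in place of the ring? You get an open chain: S1-C4 rises to a double bond, C2-C8 rises to a double bond, and C4-C2 drops to a single bond.

Now for the change. The second member starts from `O=[N+]([O-])c1ccc([C@H:8]2[CH:2]=[CH:4][S:1]2)cc1`: 4-nitrophenyl stands where 4-fluorophenyl stood, and nothing else differs. Where does that group sit? Directly on C8, an atom at one end of the breaking bond. That leaves you with three open questions. Does the barrier move, and in which direction? Has S1-C8 reached a different stage at the two transition states? Does the step end at a different energy?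

Take the barrier to begin with. The setting, unless another is named: electronic energy, ωB97M-V/def2-TZVP//B3LYP-D3(BJ)/def2-SVP, the gas phase, with a barrier measured from the reactant at its lowest located minimum. For this pair of ring openings, going from the 4-fluorophenyl member to the 4-nitrophenyl member raises the barrier in electronic energy above the reactant at its lowest located minimum at ωB97M-V/def2-TZVP//B3LYP-D3(BJ)/def2-SVP in the gas phase by 2.4 kcal/mol, from 21.6 kcal/mol to 24.0 kcal/mol.

Next, put the two transition states in front of you. Which bond do you take up? S1-C8, the one that breaks at the carbon carrying the group. By bond order is meant the Wiberg bond order in the IAO basis, at B3LYP-D3(BJ)/def2-SVP. How far has it come in each member? Set side by side, the share of its change in bond order that S1-C8 has made at the transition state of the 4-fluorophenyl member, 51%, and that at the transition state of the 4-nitrophenyl member, 50%, are about the same. And where does each saddle point stand on its path? The transition state is central in both members.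

Where does each open chain end up? The reaction energy in electronic energy between the reactant and the product, each at its lowest located minimum at ωB97M-V/def2-TZVP//B3LYP-D3(BJ)/def2-SVP in the gas phase for the 4-fluorophenyl member, -7.1 kcal/mol, is lower than that for the 4-nitrophenyl member, -5.8 kcal/mol.

One last look at the barriers, for you to set beside the pair you met earlier: the barrier in electronic energy above the reactant at its lowest located minimum at B3LYP-D3(BJ)/def2-SVP in the gas phase for the 4-fluorophenyl member, 14.0 kcal/mol, is lower than that for the 4-nitrophenyl member, 16.3 kcal/mol.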